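How high is the barrier to motion in the saturated ring of this molecule? The drawing gives `Cc1ccc(C(=O)Nc2cn3ncnc3c([CH2:6][N:8]3[CH2:1][C@H:3]([CH3:2])[N:4](C(=O)C4CCCC4)[CH2:5][CH2:7]3)c2C)cn1`. What happens here is a piperazine ring passing out of its chair. The ring runs C7-C5-N4-C3-C1-N8, with N8 bonded back to C7, and its atoms are the whole of the moving part. The source of both energies and geometries is OrbMol v2 (a neural network potential). Around the ring, C1, C5 and C7 are plain methylene groups, and C3 is the only stereocentre, bearing the methyl group C2. That methyl group has N4 as its neighbour across a single ring bond. N4 carries a cyclopentyl carbonyl group and is an amide nitrogen. N8 is an amine nitrogen and carries the methylene C6. Through C6 the ring hangs on a fused aromatic system, a triazole ring sharing a bond with a pyridine ring. That system also bears a methyl group and an amide nitrogen, whose carbonyl leads to a methylpyridine.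

The drawing leaves several matters open. Which way do C2 and C6 point in the chair, axial or equatorial? Must a chair with such a group be the ring's lower chair? What shape lies at the far end of the step? Does N4 stay flat along the way, and does N8 stay pyramidal? How far does the ring pucker?

In the chair, C2 on C3 is axial and C6 on N8 is equatorial. A chair with an axial group need not be the lower of the ring's two chairs. A chair lies at the start and a twist-boat at the end. The total of the bond angles around N4 reads 359° at the top of the barrier, against about 360° in the chair and about 360° in the twist-boat. The total of the bond angles around N8 is about 335° in the chair, 339° at the top of the barrier and about 340° in the twist-boat. The ring's puckering amplitude goes from 0.56 Å in the chair to 0.60 Å at the top of the barrier and to 0.72 Å in the twist-boat. The potential mimics ωB97M-V with def2-TZVPD. The energies belong to these same geometries along the path. Energies are gas-phase electronic energy, counted from the starting form. The step requires a climb of 8.5 kcal/mol to the saddle point. The barrier rests on a single starting conformer. The step ends 6.2 kcal/mol above its start, and its end form then faces 2.3 kcal/mol for the reverse step. The path described here is a single route. Other ways out of this chair, and the other chair, were not computed.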